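The forecaster had the two drawn reactants, the drawn product and the list of bonds that change. It had no geometry, no energy and no orbital from any calculation. Whatever it said about heights and distances had to come from the drawings alone.

The drawings are quickly read. The reaction is `CC[C:1](=[CH2:7])[CH:2]=[O:9].C1[CH:6]=[CH:8]1>>CC[C:1]1=[CH:2][O:9][C@H:8]2C[C@H:6]2[CH2:7]1`, and partner A is `[CH2:7]=[C:1]([CH:2]=[O:9])CC`, which bears C1, C2, C7 and O9, and partner B is `[CH:8]1=[CH:6]C1`, which bears C6 and C8. In partner A the atoms C7, C1, C2 and O9 make a chain of four, with a methylene end at C7, an ethyl group on C1 and the aldehyde oxygen at the other end. Partner B is a ring of three carbons with one double bond, C6-C8. Two new bonds are needed to get to the product. C7-C6 forms, and O9-C8 forms. Inside the chain, C7-C1 drops to a single bond, C1-C2 rises to a double bond and C2-O9 drops to a single bond. In the small ring, C6-C8 drops to a single bond. The product keeps the ring of three carbons and has it fused to a new ring of six atoms that holds the oxygen. The reacting atoms form a ring of six atoms at the saddle point, and the arrangement there is endo.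

From these drawings the forecaster reasoned that electrons would run from the small ring into the chain of four. It thought that the opening of the double bond in the small ring would be the main push for the reaction. A barrier below that of an ordinary alkene partner was what the forecaster expected. On the two new bonds, the forecaster argued that the carbon-carbon bond should join the atoms with the largest share in the frontier orbitals. It expected that bond to be the tighter of the two contacts at the saddle point. The carbon-oxygen bond was thought to trail, with the oxygen end taking a smaller part in the main orbital interaction. The forecaster judged that an addition giving off so much energy should reach its saddle point early, and that both new bonds would still be long there.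

Now the geometry of the optimised saddle point, starting at the carbon end. It has a C7-C6 distance of 2.14 Å at the transition state, against a C7-C6 distance of 1.52 Å at the product end of the path. On this contact, the blind forecast of 2.15 Å for C7-C6 at the transition state was 0.01 Å too long, which counts as a hit. At the oxygen end the same structure shows an O9-C8 distance of 2.29 Å, and the finished bond comes out as an O9-C8 distance of 1.40 Å at the product end of the path. The blind forecast of 2.50 Å for O9-C8 at the transition state was 0.21 Å too long.

The next question is how much it costs to get there. One convention covers the energies: what follows is electronic energy at ωB97M-V/def2-TZVP on geometries from B3LYP-D3(BJ)/def2-SVP in the gas phase wherever nothing else is named, with each barrier counted from the separated molecules. The choice of functional matters for this number: on the geometries optimised at B3LYP-D3(BJ)/def2-SVP, the saddle point's and those of the minima on both sides, the barrier in electronic energy above the separated molecules in the gas phase comes to 8.3 kcal/mol at B3LYP-D3(BJ)/def2-SVP, 7.6 kcal/mol at B3LYP-D3(BJ)/6-31G(d), 11.3 kcal/mol at M06-2X/6-31G(d), 9.1 kcal/mol at PBE0-D3(BJ)/def2-TZVP and 14.5 kcal/mol at ωB97M-V/def2-TZVP. The reference value of the text is a 14.5 kcal/mol barrier in electronic energy above the separated molecules at ωB97M-V/def2-TZVP//B3LYP-D3(BJ)/def2-SVP in the gas phase. For the height of the climb, the blind forecast of 16.0 kcal/mol for the barrier in electronic energy above the separated molecules at ωB97M-V/def2-TZVP//B3LYP-D3(BJ)/def2-SVP in the gas phase was 1.5 kcal/mol too high, which counts as a hit. Beyond the saddle point the calculation finds a reaction energy in electronic energy between the separate, relaxed molecules of the two sides at ωB97M-V/def2-TZVP//B3LYP-D3(BJ)/def2-SVP in the gas phase that comes to -53.3 kcal/mol.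

What remains is how far the bonds have come at the top. For the words used here, the charges are IAO charges and the bond orders are of Wiberg's kind, in the IAO basis, at B3LYP-D3(BJ)/def2-SVP. By that count, C7-C6 has covered 36% of the way to its product bond order at the transition state, and O9-C8 has covered 21% of the way to its product bond order. Over both contacts, the two forming bonds have made 28% of their change in bond order on average. As to where on the path the saddle point lies, the blind forecast that the transition state would be early holds: the transition state is early.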